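I start from the drawing: `CC[C:8](=[CH2:1])[CH2:9][N+:6](C)(C)[O-:3]>>CC[C:8]([CH2:1][O:3][N:6](C)C)=[CH2:9]`. N6 has four neighbours: two methyl groups, the methylene C9, and O3 with its formal negative charge. N6 carries the formal positive charge. C9 is joined to C8. C8 carries an ethyl group and is double-bonded to the terminal methylene C1. On the right side, O3 is bonded to both C1 and N6, and neither O3 nor N6 has a formal charge. The two methyl groups stay on N6, and the ethyl group stays on C8. C1-O3 forms. C9-N6 breaks. C8-C9 rises to a double bond. C1-C8 drops to a single bond.

As drawn, from left to right, this step is a [2,3]-Meisenheimer rearrangement of an allylic amine oxide.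

That settles the atoms, and I turn to the energy. How high is the barrier at this one saddle point? How far does that number differ from level to level? What happens to the reaction energy? The saddle point and the minima on both sides were optimised at B3LYP-D3(BJ)/def2-SVP, in the gas phase. Every other level here is a single point on those geometries. The level is B3LYP-D3(BJ)/def2-SVP in the gas phase, the energies are given in electronic energy and a barrier is counted from the reactant at its lowest located minimum, unless something else is named.

I take the shifts first, each one starting from the geometry's own level. I begin with the dispersion term alone. At B3LYP-D3(BJ)/def2-SVP, in electronic energy, the D3(BJ) dispersion term moves the barrier, counted from the reactant at its lowest located minimum, by 0.3 kcal/mol: the two values count as about the same. Now I keep the functional and take the other basis set. In electronic energy in the gas phase, the change from B3LYP-D3(BJ)/def2-SVP to B3LYP-D3(BJ)/def2-TZVP//B3LYP-D3(BJ)/def2-SVP raises the barrier, counted from the reactant at its lowest located minimum, by 1.7 kcal/mol. Next I return to the basis set of the geometry's own level and take another functional. In electronic energy in the gas phase, the change from B3LYP-D3(BJ)/def2-SVP to ωB97X-D/def2-SVP//B3LYP-D3(BJ)/def2-SVP raises the barrier, counted from the reactant at its lowest located minimum, by 6.4 kcal/mol. Two levels remain, both with the other basis set. In electronic energy in the gas phase, the change from B3LYP-D3(BJ)/def2-SVP to ωB97M-V/def2-TZVP//B3LYP-D3(BJ)/def2-SVP raises the barrier, counted from the reactant at its lowest located minimum, by 10.4 kcal/mol. One more to go. In electronic energy in the gas phase, the change from B3LYP-D3(BJ)/def2-SVP to M06-2X/def2-TZVP//B3LYP-D3(BJ)/def2-SVP raises the barrier, counted from the reactant at its lowest located minimum, by 12.2 kcal/mol.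

Now the barriers themselves, in the same order of levels. I start at the geometry's own level, where the calculation has a barrier that comes to 14.9 kcal/mol above the reactant at its lowest located minimum, in electronic energy at B3LYP-D3(BJ)/def2-SVP in the gas phase. With the dispersion term taken away, I get a barrier that comes to 14.6 kcal/mol above the reactant at its lowest located minimum, in electronic energy at B3LYP/def2-SVP//B3LYP-D3(BJ)/def2-SVP in the gas phase. The other basis set brings a barrier that comes to 16.6 kcal/mol above the reactant at its lowest located minimum, in electronic energy at B3LYP-D3(BJ)/def2-TZVP//B3LYP-D3(BJ)/def2-SVP in the gas phase. Then I write down a barrier that comes to 21.3 kcal/mol above the reactant at its lowest located minimum, in electronic energy at ωB97X-D/def2-SVP//B3LYP-D3(BJ)/def2-SVP in the gas phase. After that comes a barrier that comes to 25.3 kcal/mol above the reactant at its lowest located minimum, in electronic energy at ωB97M-V/def2-TZVP//B3LYP-D3(BJ)/def2-SVP in the gas phase. The final level gives a barrier that comes to 27.1 kcal/mol above the reactant at its lowest located minimum, in electronic energy at M06-2X/def2-TZVP//B3LYP-D3(BJ)/def2-SVP in the gas phase.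

What about the two ends of the path? I compare the product with the reactant, again level by level. The geometry's own level has a -14.4 kcal/mol reaction energy between the reactant and the product, each at its lowest located minimum, in electronic energy at B3LYP-D3(BJ)/def2-SVP in the gas phase. Next I note a -17.1 kcal/mol reaction energy between the reactant and the product, each at its lowest located minimum, in electronic energy at B3LYP/def2-SVP//B3LYP-D3(BJ)/def2-SVP in the gas phase. The other basis set brings a -11.4 kcal/mol reaction energy between the reactant and the product, each at its lowest located minimum, in electronic energy at B3LYP-D3(BJ)/def2-TZVP//B3LYP-D3(BJ)/def2-SVP in the gas phase. Then comes a -14.8 kcal/mol reaction energy between the reactant and the product, each at its lowest located minimum, in electronic energy at ωB97X-D/def2-SVP//B3LYP-D3(BJ)/def2-SVP in the gas phase. After that I write down a -11.3 kcal/mol reaction energy between the reactant and the product, each at its lowest located minimum, in electronic energy at ωB97M-V/def2-TZVP//B3LYP-D3(BJ)/def2-SVP in the gas phase. The final level gives a -10.5 kcal/mol reaction energy between the reactant and the product, each at its lowest located minimum, in electronic energy at M06-2X/def2-TZVP//B3LYP-D3(BJ)/def2-SVP in the gas phase.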